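`F[B-:3](F)([CH2:1][CH:4]=[CH2:8])[N+:9](Cc1ccco1)=[CH2:2]>>F[B:3](F)[N:9](Cc1ccco1)[CH2:2][CH2:8][CH:4]=[CH2:1]`

`CCCC[N+:9]([B-:3](F)(F)[CH2:1][CH:4]=[CH2:8])=[CH2:2]>>CCCC[N:9]([B:3](F)F)[CH2:2][CH2:8][CH:4]=[CH2:1]`

Read from left to right, both reactions drawn here are of one class: each is a transfer of the allyl group from boron to the imine carbon within the adduct of an allylborane with an imine, over a ring of six, giving an aminoborane.

The single change between the two structures lies in one group: the 2-furyl member carries a 2-furyl group where the propyl member carries a propyl group. In each member that group stands on a methylene carbon bonded to N9. It is attached to no labelled atom and lies further off from the reacting atoms, one carbon away from N9. The 2-furyl group is a ring of five atoms with one oxygen, joined through the carbon next to that oxygen; the propyl group is an open chain of three saturated carbons. The rest of the two drawings is identical. In each reactant B3 has a formal negative charge and bears two fluorines and the allyl chain of C1, C4 and C8, bound through C1. N9 has a formal positive charge, is bonded to B3 and is doubly bonded to the methylene end C2. The bond C8-C2 forms and C1-B3 breaks. C8-C4 drops to a single bond, C4-C1 rises to a double bond, and N9-C2 drops to a single bond. Each product is an uncharged aminoborane: N9 bears B3 with its two fluorines, the methylene carbon with the varied group, and a chain of four carbons, C2, C8, C4 and C1, with its double bond at the end.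

One set of geometries, from B3LYP-D3(BJ)/def2-SVP, serves both kinds of energy, and the harmonic frequencies come from there too; the numbers compared are barriers at B3LYP-D3(BJ)/def2-SVP in the gas phase; gaps of 1.0 kcal/mol or less are left uncalled; either member's barrier starts from the reactant at its lowest located minimum; the zero-point-corrected energy is the electronic energy plus the zero-point energy of the harmonic vibrations. The members are compared by their boat transition states, and the chair ones are left out. The barriers in electronic energy are 10.2 kcal/mol for the 2-furyl member and 11.3 kcal/mol for the propyl member; the 2-furyl member's is the lower by 1.1 kcal/mol. In the zero-point-corrected energy, the 2-furyl member has a barrier of 10.5 kcal/mol and the propyl member one of 11.0 kcal/mol, a gap of 0.5 kcal/mol: too close to call. The barriers move by +0.3 kcal/mol for the 2-furyl member and by -0.3 kcal/mol for the propyl member between electronic energy and the zero-point-corrected energy; taken as the propyl member's barrier less the 2-furyl member's, the gap is +1.1 kcal/mol in electronic energy and +0.5 kcal/mol in the zero-point-corrected energy, a move of 0.6 kcal/mol. For the 101 pairs counted in this class, which 97 reactions make up, a gap moves by 0.1 kcal/mol in the median where a barrier moves by 0.3 kcal/mol (sizes alone), and by 0.2 kcal/mol or less in eight pairs of ten; among the 71 pairs with a called gap in electronic energy the order is the same in the zero-point-corrected energy for 69, the other way round for none and too close to call for 2; this pair is one of those counted. For a further pair of this class, the gap in electronic energy carries over to the zero-point-corrected energy as it is, within 0.2 kcal/mol in eight cases of ten; a barrier by itself moves by 0.3 kcal/mol in the median, at least twice as far as a gap (0.1 kcal/mol); these numbers are on the change of the kind of energy alone, not on how true the harmonic treatment is. The gap of this pair moves by 0.6 kcal/mol, which lies beyond the 0.2 kcal/mol that covers eight cases of ten; the order of the two is called in electronic energy and too close to call in the zero-point-corrected energy.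

How often such an estimate holds was counted on some computed cases of the class; for further cases it may hold less often.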